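`Br[C:3]([CH:9]=[CH2:5])=[CH2:2].C/[N:1]=[CH:8]/c1cccc(C#N)c1`

Start with the ring of six reacting atoms, C2, C3, C9, C5, N1 and C8, and find them in the reaction as drawn: `Br[C:3]([CH:9]=[CH2:5])=[CH2:2].C/[N:1]=[CH:8]/c1cccc(C#N)c1>>C[N:1]1[CH2:5][CH:9]=[C:3](Br)[CH2:2][C@@H:8]1c1cccc(C#N)c1`.

As drawn, from left to right, this step is a hetero-Diels-Alder reaction of a diene with a heterodienophile.

Now read the labels with me. C2-C8 is a new bond, and C5-N1 is a new bond. C3-C9 rises to a double bond. C2-C3 drops to a single bond, C9-C5 drops to a single bond, and C8-N1 drops to a single bond. The bromine stays on C3, the methyl group stays on N1, and the benzene ring with its cyano group stays on C8.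

How high is the barrier of this step? You will meet several numbers for one and the same saddle point, all of them correct. Which kind of energy are you quoting, and from which zero are you counting?

Before any number, fix the convention: here the level is ωB97M-V/def2-TZVP//B3LYP-D3(BJ)/def2-SVP in the gas phase, energies are told in electronic energy and a barrier is measured from the separated molecules, save where something else is named. The transition state computed for this step is the endo one; the exo one lies lower in energy. The saddle point carries a barrier of 22.1 kcal/mol at ωB97M-V/def2-TZVP//B3LYP-D3(BJ)/def2-SVP in the gas phase, in electronic energy, above the separated molecules.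

What does the zero-point energy do? With it, the step has a barrier of 23.7 kcal/mol at ωB97M-V/def2-TZVP//B3LYP-D3(BJ)/def2-SVP in the gas phase, in electronic energy with zero-point energy, above the separated molecules.

Enthalpy is the next kind. The enthalpy of activation is the difference in enthalpy between the transition state and the reactants. For this step you read a barrier of 23.1 kcal/mol at ωB97M-V/def2-TZVP//B3LYP-D3(BJ)/def2-SVP in the gas phase, in enthalpy, above the separated molecules.

And free energy? Here the step has a barrier of 37.6 kcal/mol at ωB97M-V/def2-TZVP//B3LYP-D3(BJ)/def2-SVP in the gas phase, in free energy (harmonic, 1 atm), above the separated molecules. Now treat the low modes differently, and you find a barrier of 38.6 kcal/mol at ωB97M-V/def2-TZVP//B3LYP-D3(BJ)/def2-SVP in the gas phase, in free energy (low modes after Grimme, 1 atm), above the separated molecules.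

What about the standard state? Change it and the step shows a barrier of 35.7 kcal/mol at ωB97M-V/def2-TZVP//B3LYP-D3(BJ)/def2-SVP in the gas phase, in free energy (harmonic, 1 M), above the separated molecules. Keep that standard state, switch the low modes once more, and you read a barrier of 36.7 kcal/mol at ωB97M-V/def2-TZVP//B3LYP-D3(BJ)/def2-SVP in the gas phase, in free energy (low modes after Grimme, 1 M), above the separated molecules.

So much for the kind of energy; now the zero. Two molecules can be counted while apart, or from the complex that they form. Take that complex as your zero and the step has a barrier of 25.1 kcal/mol at ωB97M-V/def2-TZVP//B3LYP-D3(BJ)/def2-SVP in the gas phase, in electronic energy, above the complex of the two partners. Repeat the count in free energy and you read a barrier of 28.3 kcal/mol at ωB97M-V/def2-TZVP//B3LYP-D3(BJ)/def2-SVP in the gas phase, in free energy (low modes after Grimme, 1 M), above the complex of the two partners.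

How far apart do the two zeros lie? Counted from the complex of the two partners the barrier in electronic energy at B3LYP-D3(BJ)/def2-SVP in the gas phase is 4.9 kcal/mol higher than counted from the separated molecules. The depth of the complex is no sharp number here: in a double-zeta basis close partners borrow each other's basis functions, and that lowers both the complex and the transition state by a few kcal/mol against the separated molecules.

Where does the step lead?

The step has a -25.1 kcal/mol reaction energy at ωB97M-V/def2-TZVP//B3LYP-D3(BJ)/def2-SVP in the gas phase, in electronic energy, between the minima at the two ends of the path.

The path shows a -23.1 kcal/mol reaction energy at B3LYP-D3(BJ)/def2-SVP in the gas phase, in electronic energy, between the minima at the two ends of the path.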